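`c1ccc([N-:1][N+:2]#[CH:5])cc1.CNC(=O)[CH:7]=[CH2:8]`

I start with the ring. Five atoms take part: C5, N2, N1, C8 and C7. I want the drawing in front of me before I say anything else. The reaction is `c1ccc([N-:1][N+:2]#[CH:5])cc1.CNC(=O)[CH:7]=[CH2:8]>>CNC(=O)[C@H:7]1[CH:5]=[N:2][N:1](c2ccccc2)[CH2:8]1`. As drawn, from left to right, this step is a 1,3-dipolar cycloaddition of a nitrile imine to an alkene.

Now I read the left side. One partner is a chain of three atoms, N1, N2 and C5, with a phenyl group on N1. N1 carries a formal negative charge and N2 a formal positive one. C5 bears one hydrogen and is drawn with a triple bond to N2. The other partner has the double bond C7-C8. C7 bears the amide carbonyl group, and C8 is a methylene end.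

Now the right side. The five atoms are closed into one ring. C5-C7 forms. N1-C8 forms. Those are the two new bonds. The two ends of the chain, N1 and C5, are each tied to one carbon of the alkene. C7-C8 drops to a single bond. C5-N2 is drawn double here. N1 keeps its phenyl group, and C7 keeps the amide carbonyl group.

That much I can read off. The rest I have to take from the calculation. I fix the terms. Energies are given in electronic energy at B3LYP-D3(BJ)/def2-SVP in the gas phase and a barrier is counted from the complex of the two partners, unless something else is named. For the bonds, the charges are IAO charges and the bond orders are of Wiberg's kind, in the IAO basis. Along the path the bonds change in one stage.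

Where on the path does the transition state lie? 32% of the stretch of the path in which the bonds change lies before the transition state. I look at C5-C7 and N1-C8 at that point. Once 32% of the stretch of the path in which the bonds change lies behind, the electronic energy at B3LYP-D3(BJ)/def2-SVP in the gas phase has come to 7.8 kcal/mol above the complex of the two partners; C5-C7 measures 2.30 Å (bond order 0.25), N1-C8 measures 2.41 Å (0.21). The shape at the transition state is s-trans: the oxygen of the carbonyl group on C7 lies on the side of its bond to C7 away from the double bond C7-C8.

How high is the barrier? The calculation gives a barrier of 7.8 kcal/mol at B3LYP-D3(BJ)/def2-SVP in the gas phase, in electronic energy, above the complex of the two partners. Beside it stands a barrier of 10.0 kcal/mol at ωB97M-V/def2-TZVP//B3LYP-D3(BJ)/def2-SVP in the gas phase, in electronic energy, above the complex of the two partners.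

How far have the two forming bonds come at the transition state? The two forming bonds have made 23% of their change in bond order at the transition state, on average: by that measure (under 40% early, over 60% late) it is early; where it lies on the way, in per cent of the stretch, is another measure.

C5-C7 and N1-C8 are the bonds to look at now. Once 99% of the stretch of the path in which the bonds change lies behind, the electronic energy at B3LYP-D3(BJ)/def2-SVP in the gas phase has come to 42.2 kcal/mol below the complex of the two partners; C5-C7 measures 1.53 Å (bond order 0.97), N1-C8 measures 1.65 Å (0.89). The path goes on beyond the point at 99% of that stretch: the energy there is still 14.3 kcal/mol above the minimum at the product end of the path. For this step the calculation finds a -56.5 kcal/mol reaction energy at B3LYP-D3(BJ)/def2-SVP in the gas phase, in electronic energy, between the minima at the two ends of the path.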